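Read off the drawing first: in `c1c(Cl)ccc(c1)[C:1](=[CH2:6])N(c1c(C)cccc1C)C(CCl)=O.F[C:9](F)F>>c1c(ccc(c1)Cl)[C:1](N(C(=O)CCl)c1c(cccc1C)C)[CH2:6][C:9](F)(F)F`, C1 carries the para-chlorophenyl ring and an amide nitrogen, and that nitrogen bears a chloroacetyl group and a dimethylphenyl ring. C6 is a bare methylene at the other end of the double bond. C9 carries three fluorines and the unpaired electron. What happens here is an addition of a carbon radical to the methylene carbon of a vinyl arene. C6-C9 forms, C6-C1 drops to a single bond, and the unpaired electron sits on C1 in the product as drawn.

The forecaster reasoned that the trifluoromethyl radical was strongly electrophilic and would attack the open methylene end. It expected the chlorophenyl ring and the nitrogen lone pair to stabilise the new radical at C1. The forecaster expected a strongly exothermic addition, because a strong sigma bond would replace a pi bond. The transition state should therefore be early, with the forming bond long and the alkene only slightly stretched. The forecaster thought the partners would be weakly bound and the polar match favourable. It reasoned that tightening a few soft modes would add an entropic cost to the free energy.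

Now the geometry. The calculation returns C6-C9 at 2.56 Å at the saddle, next to C6-C1 at 1.34 Å in the transition structure. Beside that picture stand C6-C1 at 1.33 Å in the path's first minimum and C6-C1 at 1.50 Å at the end of the path, with C6-C9 measuring 1.52 Å at the path's product end. On the forming bond, the blind guess of 2.40 Å for C6-C9 at the transition state was 0.16 Å too short.

How high is the climb? Behind both energies and geometries stands OrbMol v2, a neural network potential. Counting starts at the complex of the two partners, in gas-phase free energy (low modes treated after Grimme, at 298 K and 1 atm). The step has a barrier of 2.3 kcal/mol. The blind guess of 3.5 kcal/mol for the barrier came out 1.2 kcal/mol too high. And where does it land? The step comes with a reaction energy of -39.8 kcal/mol, between the path's two minima. The barrier starts from one arrangement and conformer of the partners, and a lower one is not ruled out. The potential approximates ωB97M-V in def2-TZVPD.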